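`O=[c:1]1[o:7][c:3](-c2ccc(-c3cccnc3)cc2)[n:4][s:2]1`

Which bonds have to be made and broken among C1, O7, C3, N4 and S2 in `O=[c:1]1[o:7][c:3](-c2ccc(-c3cccnc3)cc2)[n:4][s:2]1>>O=[C:1]=[O:7].c1cncc(-c2ccc([C:3]#[N+:4][S-:2])cc2)c1`?

The step drawn here, read from left to right, is a loss of carbon dioxide from a 1,3,4-oxathiazol-2-one to a nitrile sulfide.

Two bonds break, C3-O7 and S2-C1, and no bond forms between atoms that were apart. The other changes lie in bonds already present: C1-O7 rises to a double bond, and C3-N4 stands as a triple bond on the right of the arrow.

What does the left side hold? It holds one neutral molecule built on a five-membered ring of carbon, oxygen, carbon, nitrogen and sulfur. In ring order the atoms are C1, O7, C3, N4 and S2, and S2 closes back onto C1.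

What sits at the reacting atoms? C1 is a carbonyl carbon: it carries an exocyclic oxygen and is bonded within the ring to O7 and S2. C3 bears the one substituent of the ring, a benzene ring. That benzene ring carries, at the position opposite C3, a pyridine ring, attached through a carbon one atom removed from the pyridine nitrogen. N4 and S2 bear no substituent, and N4 links C3 to S2.

What stands on the right of the arrow? The five-membered ring is gone and two molecules stand in its place. In the first, C1 bears two doubly bonded oxygens, the former exocyclic one and O7. In the second, an open chain runs from the aryl group through C3 and N4 to S2, with a formal positive charge on N4 and a formal negative charge on the terminal S2.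

Gas phase, electronic energies, barriers from the reactant at its lowest located minimum; the geometries come from B3LYP-D3(BJ)/def2-SVP. At B3LYP-D3(BJ)/def2-SVP this step's barrier is 33.9 kcal/mol, at ωB97M-V/def2-TZVP 41.5 kcal/mol: a move by +7.6 kcal/mol. Its class, 97 steps computed alike, has a median of +7.5 kcal/mol for that change, with eight of ten from +6.5 kcal/mol to +8.0 kcal/mol: this step lies inside that span. The barrier at B3LYP-D3(BJ)/def2-SVP with the class's median added came within 1.0 kcal/mol of the barrier at ωB97M-V/def2-TZVP in eight of ten or more of these steps: allow for as much on a next step of the class. Tried on this step: 41.4 kcal/mol expected, 41.5 kcal/mol found at ωB97M-V/def2-TZVP: off by 0.1 kcal/mol, inside the allowance.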